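The reactant end of the path holds the two molecules on the left of this scheme: `CC(=O)/[CH:7]=[N+:4](\C)[CH2-:2].CO[C:6](C)=[CH2:9]>>CO[C@:6]1(C)[CH2:2][N:4](C)[C@@H:7](C(C)=O)[CH2:9]1`. In `[CH2-:2]/[N+:4](C)=[CH:7]/C(C)=O`, C7 carries a hydrogen and an acetyl group and is joined by a double bond to N4, which bears a formal positive charge and a methyl group. The third substituent on N4 is C2, a methylene carbon with a formal negative charge. C7, N4 and C2 thus make up a three-atom chain, with C7 and C2 as its ends. In `[CH2:9]=[C:6](C)OC`, C6 carries a methoxy group and a methyl group and is joined by a double bond to C9, a terminal methylene carbon. As drawn, from left to right, this step is a 1,3-dipolar cycloaddition of an azomethine ylide to an alkene.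

Each end of the chain gains a bond to one carbon of the alkene: C7-C9 forms and C2-C6 forms, and C9-C6 and N4-C7 each drop to a single bond. The drawn product holds a five-membered ring with one nitrogen atom and carries neither formal charge. Going round that ring, C6 is bonded to C2, C2 to N4, N4 to C7, C7 to C9 and C9 back to C6. The methoxy and methyl groups stay on C6, the acetyl group stays on C7, and a methyl group stays on N4.

For the path itself, what follows is electronic energy at B3LYP-D3(BJ)/def2-SVP in the gas phase, with each barrier counted from the complex of the two partners, wherever nothing else is named. Throughout, bond orders are Wiberg bond orders in the IAO basis. The atoms to watch are the pairs C7 and C9, and C2 and C6. In the calculation, the point at 1% of the stretch of the path in which the bonds change has an electronic energy at B3LYP-D3(BJ)/def2-SVP in the gas phase of 5.3 kcal/mol above the complex of the two partners, with 2.77 Å for C7-C9 (bond order 0.05), 2.72 Å for C2-C6 (0.05).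

Where on that stretch does the transition state lie? Along the computed path, the transition state comes at 42% of the stretch of the path in which the bonds change. How high does the transition state stand? The climb to it comes out as a barrier of 14.3 kcal/mol at B3LYP-D3(BJ)/def2-SVP in the gas phase, in electronic energy, above the complex of the two partners. Beside it stands a barrier of 16.8 kcal/mol at ωB97M-V/def2-TZVP//B3LYP-D3(BJ)/def2-SVP in the gas phase, in electronic energy, above the complex of the two partners. Is the transition state early or late? Early or late is judged here by the bond orders: on average the two forming bonds have come 35% of their way at the transition state (early under 40%, late over 60%), which makes it early; the place on the way, in per cent of the stretch, is a second measure. The path has a single stage. The optimised transition state is endo, judged by the methyl group on C6, and s-cis at the carbonyl group on C7.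

Which lengths and bond orders do C7-C9 and C2-C6 reach at the close of the stretch? In the computed path, the point at 100% of the stretch of the path in which the bonds change has an electronic energy at B3LYP-D3(BJ)/def2-SVP in the gas phase of 24.1 kcal/mol below the complex of the two partners, with 1.70 Å for C7-C9 (bond order 0.91), 1.59 Å for C2-C6 (0.93). The point at 100% of that stretch is not the path's end: its energy stands 10.4 kcal/mol above the minimum at the product end of the path. The path has a reaction energy of -34.5 kcal/mol at B3LYP-D3(BJ)/def2-SVP in the gas phase, in electronic energy, between the minima at the two ends of the path. This step's reaction energy is better taken from ωB97M-V/def2-TZVP, which on the same geometries gives -44.5 kcal/mol.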